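The bonds to be made in `C[c:3]1[n:11][n:8][cH:5][n:2][n:4]1.C[C:1](C(F)(F)F)=[CH2:10]>>C[C@@:3]12[N:11]=[N:8][C@@H:5]([N:2]=[N:4]1)[C@:1](C)(C(F)(F)F)[CH2:10]2` are C3-C10 and C5-C1, while C10-C1 and four ring bonds of the azine drop to single bonds. As drawn, from left to right, this step is a Diels-Alder reaction of an azine with an alkene. The azine is a six-membered ring of four nitrogen atoms and two carbon atoms, read round the ring as C3, N11, N8, C5, N2 and N4. The two carbon atoms stand opposite each other, each flanked by two nitrogen atoms, and the nitrogen atoms lie in two bonded pairs, N11 with N8 and N2 with N4. C3 bears a methyl group and C5 bears a hydrogen atom, so the two reacting ring atoms carry different substituents. The alkene has its double bond between two unlike ends. C10 is a methylene end with two hydrogen atoms, and C1 bears a methyl group and a trifluoromethyl group. As drawn, the methylene end C10 joins the methyl-bearing ring carbon C3, and the disubstituted end C1 joins the hydrogen-bearing ring carbon C5. Within the ring, C3-N4, C3-N11, N2-C5 and N8-C5 each drop to a single bond, and N4-N2 and N11-N8 each rise to a double bond. The product is bicyclic: C3 and C5 are bridgeheads linked by three two-atom bridges, N11-N8, N4-N2 and C10-C1. C3 now bears its methyl group, N4, N11 and C10; C5 bears its hydrogen atom, N2, N8 and C1; and C1 carries four carbon substituents, counting C5 and C10. Barriers from the separated molecules, in electronic energy, in the gas phase, on geometries optimised at B3LYP-D3(BJ)/def2-SVP. 12.0 kcal/mol at B3LYP-D3(BJ)/def2-SVP, 17.2 kcal/mol at B3LYP-D3(BJ)/def2-TZVP: this step's barrier moves by +5.2 kcal/mol between the two. Of its class 221 steps are computed alike: for them that move has a median of +4.3 kcal/mol, and eight of ten lie between +3.6 kcal/mol and +5.5 kcal/mol: this step lies inside that span. In eight of ten or more of these steps the class's median, added to the barrier at B3LYP-D3(BJ)/def2-SVP, gave the barrier at B3LYP-D3(BJ)/def2-TZVP to within 1.2 kcal/mol: on a next step of the class computed alike allow for that much. This step's own sum, 16.3 kcal/mol, misses its barrier at B3LYP-D3(BJ)/def2-TZVP by 0.9 kcal/mol: within the allowance.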